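`N[C:2](=[N+:6]=[CH-:9])[CH2:5]N`

Five atoms make up the ring in which the bonds change at the saddle point: H5, C5, C2, N6 and C9. The reactant `N[C:2](=[N+:6]=[CH-:9])[CH2:5]N` has H5 on C5, a carbon that also bears an amino group. C5 is joined to C2, which carries a second amino group and is drawn with a double bond to N6. N6 has a formal positive charge, and its other neighbour C9 has a formal negative charge.

What must happen to reach `N/[C:2]([N:6]=[CH2:9])=[CH:5]/N`? H5 moves across the ring. C5-H5 breaks and C9-H5 forms. In the drawn structures C2-C5 rises to a double bond and C2-N6 drops to a single bond, and both formal charges are gone. The whole step is `N[C:2](=[N+:6]=[CH-:9])[CH2:5]N>>N/[C:2]([N:6]=[CH2:9])=[CH:5]/N`.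

Where do the structures for the energies come from? The saddle point and the minima on both sides of it were optimised at B3LYP-D3(BJ)/def2-SVP in the gas phase. Every other level is a single point on those geometries.

How are the energies counted? Throughout, barriers are counted from the minimum at the reactant end of the path; unless something else is named they are given in electronic energy, in the gas phase, at B3LYP-D3(BJ)/def2-SVP.

How much does the barrier move when the level changes, and in which direction? The levels are taken one by one, starting with the one whose name differs from that of the geometry's own level by the dispersion term alone. For this one, going from B3LYP-D3(BJ)/def2-SVP to B3LYP/def2-SVP//B3LYP-D3(BJ)/def2-SVP, in electronic energy in the gas phase, moves the barrier, counted from the minimum at the reactant end of the path, by 0.5 kcal/mol, which counts as about the same.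

What happens on the way to the next level, which differs in its other parts too? Here going from B3LYP-D3(BJ)/def2-SVP to M06-2X/def2-TZVP//B3LYP-D3(BJ)/def2-SVP, in electronic energy in the gas phase, raises the barrier, counted from the minimum at the reactant end of the path, by 1.9 kcal/mol.

And for the remaining level? According to the single points, going from B3LYP-D3(BJ)/def2-SVP to ωB97M-V/def2-TZVP//B3LYP-D3(BJ)/def2-SVP, in electronic energy in the gas phase, moves the barrier, counted from the minimum at the reactant end of the path, by 0.8 kcal/mol, which counts as about the same.

How high, then, is the barrier for the transfer of H5 at each of these levels? In the same order of levels, the barrier in electronic energy above the minimum at the reactant end of the path in the gas phase, always with the saddle point and the minima on both sides as optimised at B3LYP-D3(BJ)/def2-SVP, comes to 27.6 kcal/mol at B3LYP-D3(BJ)/def2-SVP, 28.1 kcal/mol at B3LYP/def2-SVP, 29.5 kcal/mol at M06-2X/def2-TZVP and 26.8 kcal/mol at ωB97M-V/def2-TZVP.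

What lies at the other end of the path? The geometry's own level gives a reaction energy in electronic energy between the minima at the two ends of the path at B3LYP-D3(BJ)/def2-SVP in the gas phase that comes to -24.6 kcal/mol. Next comes a reaction energy in electronic energy between the minima at the two ends of the path at B3LYP/def2-SVP//B3LYP-D3(BJ)/def2-SVP in the gas phase that comes to -24.3 kcal/mol. The third value is a reaction energy in electronic energy between the minima at the two ends of the path at M06-2X/def2-TZVP//B3LYP-D3(BJ)/def2-SVP in the gas phase that comes to -25.4 kcal/mol. The series closes with a reaction energy in electronic energy between the minima at the two ends of the path at ωB97M-V/def2-TZVP//B3LYP-D3(BJ)/def2-SVP in the gas phase that comes to -25.2 kcal/mol.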